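Good morning, everyone; let us put the bromo member on the board: `Br[c:4]1o[cH:1][cH:5][cH:8]1.Fc1cc(F)cc([CH:9]=[O:7])c1>>Fc1cc(F)cc([C@H:9]2[C@@:4]3(Br)O[C@H:1]([CH:5]=[CH:8]3)[O:7]2)c1`. You see two molecules. The five-membered ring `Br[c:4]1[cH:8][cH:5][cH:1]o1` holds one oxygen, flanked by C1 and C4. C1 carries a hydrogen and C4 carries the bromine. The other molecule, `[O:7]=[CH:9]c1cc(F)cc(F)c1`, is a phenyl ring with two fluorines and an aldehyde group, made of carbon C9 and oxygen O7. What sits on the reacting atoms, then? A hydrogen on C1, the bromine on C4, and a hydrogen and the fluorinated phenyl ring on C9.

Now the other three members. Keep the aldehyde and change the group on C4: `CSc1ccco1` has a methylthio group, `CCc1ccco1` an ethyl group and `COc1ccco1` a methoxy group.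

Which bonds change? In all four, C4-C9 forms and C1-O7 forms, so a bridge of two atoms, C9 and O7, spans the ring from C4 to C1. C9-O7 drops to a single bond, C4-C8 and C5-C1 drop to single bonds, and C8-C5 rises to a double bond. At the transition state of every member the reacting atoms form a ring of six atoms.

Where does the difference sit? Directly on C4, one of the two ring carbons that take up a new bond. How do the groups sort? By the atom bonded to C4: bromine, sulfur, carbon and oxygen, in the order of the members above. The methylthio and methoxy groups pair up, as each reaches C4 through one atom that carries a methyl. The bromo group is a single atom, and the ethyl group is a two-carbon chain.

So you have open questions. How high is each barrier? What else changes from member to member? How evenly do the two new bonds come in?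

Now the energies, with one convention for all that comes: what follows is electronic energy at ωB97M-V/def2-TZVP on geometries from B3LYP-D3(BJ)/def2-SVP in the gas phase, with each barrier counted from the separated molecules, wherever nothing else is named. The members are compared by their exo transition states, and the endo ones are left out. Start with a pair: the barrier in electronic energy above the separated molecules at ωB97M-V/def2-TZVP//B3LYP-D3(BJ)/def2-SVP in the gas phase for the bromo member, 23.7 kcal/mol, and that for the methylthio member, 24.4 kcal/mol, are about the same. Beside that pair the calculation sets a barrier for the ethyl member of 22.8 kcal/mol in electronic energy above the separated molecules at ωB97M-V/def2-TZVP//B3LYP-D3(BJ)/def2-SVP in the gas phase. Next to these stands a barrier for the methoxy member of 23.8 kcal/mol in electronic energy above the separated molecules at ωB97M-V/def2-TZVP//B3LYP-D3(BJ)/def2-SVP in the gas phase. Across the series you are looking at a range of 1.6 kcal/mol between the lowest and the highest value of the barrier in electronic energy above the separated molecules at ωB97M-V/def2-TZVP//B3LYP-D3(BJ)/def2-SVP in the gas phase in the series.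

What about the reaction energy? The calculation gives a reaction energy of 1.0 kcal/mol in electronic energy between the separate, relaxed molecules of the two sides at ωB97M-V/def2-TZVP//B3LYP-D3(BJ)/def2-SVP in the gas phase for the bromo member. Beside it stands a reaction energy of 2.3 kcal/mol in electronic energy between the separate, relaxed molecules of the two sides at ωB97M-V/def2-TZVP//B3LYP-D3(BJ)/def2-SVP in the gas phase for the methylthio member. Next comes a reaction energy of 1.3 kcal/mol in electronic energy between the separate, relaxed molecules of the two sides at ωB97M-V/def2-TZVP//B3LYP-D3(BJ)/def2-SVP in the gas phase for the ethyl member. Then there is a reaction energy of -0.1 kcal/mol in electronic energy between the separate, relaxed molecules of the two sides at ωB97M-V/def2-TZVP//B3LYP-D3(BJ)/def2-SVP in the gas phase for the methoxy member.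

Now a distance. How long is the forming bond on C4 at the saddle point? The optimised structures have C4-C9 at 2.00 Å at the transition state of the bromo member and C4-C9 at 2.04 Å at the transition state of the methylthio member. In the other pair you find C4-C9 at 1.96 Å at the transition state of the ethyl member and C4-C9 at 2.01 Å at the transition state of the methoxy member.

Another convention for what comes next: by bond order is meant the Wiberg bond order in the IAO basis, at B3LYP-D3(BJ)/def2-SVP. How evenly do C4-C9 and C1-O7 change? Two members give a synchronicity of 0.99 at the transition state of the methylthio member and a synchronicity of 0.98 at the transition state of the methoxy member. That measure comes out as a synchronicity of 0.95 at the transition state of the bromo member and a synchronicity of 0.91 at the transition state of the ethyl member.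

Look at the bonds one by one. C1-O7 and C4-C9 are about equally far along at the transition state of the methylthio member. Likewise, C4-C9 and C1-O7 are about equally far along at the transition state of the methoxy member. In the remaining pair, C4-C9 has made 60% of its change in bond order at the transition state of the ethyl member, and C1-O7 has made 50% of its change in bond order. Counted alike, C4-C9 has made 56% of its change in bond order at the transition state of the bromo member, and C1-O7 has made 51% of its change in bond order.

And where on the path does the saddle point stand? The transition state is central in all four members.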